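`CC[C@@:4]1(c2cc(F)cc(F)c2)[CH2:5][C:6](=O)[O:2]1>>CC[C:4](c1cc(F)cc(F)c1)=[O:2].O=[C:6]=[CH2:5]`

`CC[C@:4]1(C(=O)N(C)C)[CH2:5][C:6](=O)[O:2]1>>CC[C:4](C(=O)N(C)C)=[O:2].O=[C:6]=[CH2:5]`

One class holds both reactions shown: taken from left to right as drawn, either one is a [2+2] cycloreversion of a beta-lactone to a ketene and a carbonyl compound.

The single change: the group on C4 is a 3,5-difluorophenyl ring in the 3,5-difluorophenyl member and a dimethylcarbamoyl group in the dimethylcarbamoyl member. Now the left-hand side of each reaction. It is one molecule, a beta-lactone with a four-membered ring. Going round that ring: C4, C5, C6, O2, with O2 bonded to both C6 and C4. C5 is a methylene carbon, C6 carries the carbonyl oxygen, and C4 carries an ethyl group plus the group that varies. The right-hand side of each reaction is two molecules: the ketene, which holds C5 and C6, and a carbonyl compound, which holds C4 and O2. What happens to the bonds is the same in both members, so I note it once. C5-C4 breaks. O2-C6 breaks. C4-O2 rises to a double bond. C5-C6 rises to a double bond. Both reactions therefore give the identical ketene, and the two carbonyl compounds are the molecules that differ. Position of the varied group, left-hand side: directly on C4, a ring atom whose bonds change. Right-hand side: still directly on C4, now the carbonyl carbon of the carbonyl compound, next to the ethyl group. In the 3,5-difluorophenyl member a ring carbon makes the attachment to C4, and the two fluorines are further off. In the dimethylcarbamoyl member the amide carbonyl carbon makes the attachment to C4, and the nitrogen with its two methyl groups is further off.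

One definition serves both members: right-hand side less left-hand side, taken between the separate, relaxed molecules of the two sides; only the kind of energy changes; level and medium stay B3LYP-D3(BJ)/def2-SVP and the gas phase; the structures of reactants and products were optimised once, at B3LYP-D3(BJ)/def2-SVP, and their harmonic frequencies come from that level too; two reaction energies within 1.0 kcal/mol of each other are too close to call; otherwise the more negative one is named as the lower; zero-point correction means adding, for each molecule, the energy that its harmonic vibrations keep at absolute zero.

In electronic energy, 26.3 kcal/mol is computed as the reaction energy of the 3,5-difluorophenyl member, 29.8 kcal/mol as that of the dimethylcarbamoyl member: a difference of 3.5 kcal/mol, and the 3,5-difluorophenyl member lies lower.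

For the reaction energy in the zero-point-corrected energy the calculation returns 21.4 kcal/mol for the 3,5-difluorophenyl member and 24.4 kcal/mol for the dimethylcarbamoyl member; the two differ by 3.0 kcal/mol, with the 3,5-difluorophenyl member the lower.

The difference, the dimethylcarbamoyl member's reaction energy less the 3,5-difluorophenyl member's, is what a formal exchange would cost or give: the dimethylcarbamoyl member's reaction forwards together with the 3,5-difluorophenyl member's backwards.

As the kind of energy changes, the 3,5-difluorophenyl member's reaction energy shifts by -4.9 kcal/mol, the dimethylcarbamoyl member's by -5.4 kcal/mol; the difference reads +3.5 kcal/mol in electronic energy and +3.0 kcal/mol in the zero-point-corrected energy and so changes by 0.5 kcal/mol.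

In this class, where 170 pairs of 138 reactions are counted, signs aside, the median is 5.2 kcal/mol for a reaction energy's shift and 0.3 kcal/mol for a difference's change, and 0.6 kcal/mol bounds the change in eight pairs out of ten; a lower member is named in electronic energy in 136 pairs; in the zero-point-corrected energy that member stays lower in 128, gives way in none, and the call is too close in 8; this pair was itself counted for the class.

On a further pair from this class, no correction is applied: the difference in electronic energy is taken over in the zero-point-corrected energy, and eight times out of ten that misses by 0.6 kcal/mol or less; in 128 of the 136 ranked pairs the lower member stays the same; single reaction energies are shifted at least twice as much, 5.2 kcal/mol against 0.3 kcal/mol in the median; the 0.6 kcal/mol reflects how the differences scatter, not how accurate the harmonic treatment is.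

In this pair the difference changes by 0.5 kcal/mol, within the rule's 0.6 kcal/mol; and the 3,5-difluorophenyl member keeps the lower reaction energy from electronic energy to the zero-point-corrected energy.

How often such an estimate holds was counted on some computed cases of the class; for further cases it may hold less often.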